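I start with what the forecaster could see. It had the two drawn molecules, the product, the list of bonds that change, the method and the medium. It had no energy, no length and no bond order from any calculation.

Let me lay out the same structures. Partner A is `[CH2:8]=[CH:4]N`, which bears C4 and C8, and partner B is `[O:2]=[C:5](O)O`, which bears O2 and C5. The product is `N[CH:4]1[CH2:8][C:5](O)(O)[O:2]1`, a ring of four atoms. C5-C8 forms. O2-C4 forms. The amino group stands on C4, and C8 is the methylene end. C5 bears two hydroxyl groups besides O2.

Now the forecaster's reasoning. The forecaster reasoned that the amino group pushes electron density onto C8. It reasoned that C5 would be the site of attack, though a poor one, since the two hydroxyl groups should feed their lone pairs into the carbonyl group. It expected C8 to attack C5 at the outset, with O2 expected to close onto C4 afterwards. The forecaster concluded that C5-C8 should be the shorter of the two contacts at the saddle point, and that O2-C4 should still be long there. On the barrier, the forecaster argued that the deactivated carbonyl group, the small ring of the product and the exchange of two pi bonds for two sigma bonds should all cost energy, but it was mistaken about that exchange, which in itself normally releases energy. It thought that the gas phase would give no help to the separating charge. The forecaster judged that one bond largely made and one trailing should place the saddle point midway between the two ends of the path.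

I go to the geometry now. The reacting atoms form a ring of four atoms at the saddle point. The optimised saddle point has a C5-C8 distance of 1.66 Å at the transition state. On that carbon-carbon contact, the forecast of 2.05 Å for C5-C8 is 0.39 Å longer than the calculated value. I move to the other contact. There the structure shows an O2-C4 distance of 2.38 Å. The forecast of 2.40 Å for O2-C4 is 0.02 Å longer than the calculated value and counts as a hit.

How far have the bonds come? I need a convention: the bond orders are of Wiberg's kind, in the IAO basis and the charges are IAO charges, at B3LYP-D3(BJ)/def2-SVP. With that fixed, C5-C8 stands at 76% of its change in bond order at the transition state. Next to it, O2-C4 stands at 14% of its change in bond order. I also note that on average the two forming bonds stand at 45% of their change in bond order. As to where the saddle point lies on the path, the blind forecast that the transition state would be central holds: this is a central transition state.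

What remains is the height. One more convention: unless something else is named, an energy here is an electronic energy at ωB97M-V/def2-TZVP on geometries from B3LYP-D3(BJ)/def2-SVP in the gas phase, and a barrier is counted from the complex of the two partners. I check the other functional too. It returns a barrier of 46.0 kcal/mol in electronic energy above the complex of the two partners at M06-2X/def2-TZVP//B3LYP-D3(BJ)/def2-SVP in the gas phase. The reference method yields a barrier of 44.7 kcal/mol in electronic energy above the complex of the two partners at ωB97M-V/def2-TZVP//B3LYP-D3(BJ)/def2-SVP in the gas phase. For this climb, the blind forecast of 33.0 kcal/mol for the barrier in electronic energy above the complex of the two partners at ωB97M-V/def2-TZVP//B3LYP-D3(BJ)/def2-SVP in the gas phase lies 11.7 kcal/mol under the calculated value.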